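`N#C[C:3]([CH:9]=[CH2:4])=[CH2:2].C/[CH:8]=[CH:6]/[N+](=O)[O-]`

Two bonds have to be made: C4-C6 forms and C2-C8 forms. No bond is broken outright. In the drawn structures C4-C9 drops to a single bond, C3-C2 drops to a single bond, C6-C8 drops to a single bond, and C9-C3 rises to a double bond.

Which molecules bring these atoms? The diene `[CH2:4]=[CH:9][C:3](=[CH2:2])C#N` carries a cyano group on C3, and its two methylene ends are C2 and C4. Its partner `C/[CH:8]=[CH:6]/[N+](=O)[O-]` has a nitro group on C6 and a methyl group on C8. The whole change is `N#C[C:3]([CH:9]=[CH2:4])=[CH2:2].C/[CH:8]=[CH:6]/[N+](=O)[O-]>>C[C@H:8]1[CH2:2][C:3](C#N)=[CH:9][CH2:4][C@@H:6]1[N+](=O)[O-]`. The product `C[C@H:8]1[CH2:2][C:3](C#N)=[CH:9][CH2:4][C@@H:6]1[N+](=O)[O-]` is a cyclohexene in which the methyl-bearing C8 is joined to C2 and the nitro-bearing C6 is joined to C4.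

What does the saddle point look like? The reacting atoms form a ring of six atoms there, and the approach is endo.

How high is the barrier, and what does the step release? A convention comes before any number: the level is B3LYP-D3(BJ)/def2-SVP in the gas phase and the energies are given in electronic energy, unless something else is named; a barrier is counted from the separated molecules. The optimised structures yield a barrier of 11.2 kcal/mol in electronic energy above the separated molecules at B3LYP-D3(BJ)/def2-SVP in the gas phase. For the two sides of the step the same calculation has a reaction energy in electronic energy between the separate, relaxed molecules of the two sides at B3LYP-D3(BJ)/def2-SVP in the gas phase that comes to -49.1 kcal/mol.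

What do other levels say when the saddle point and the minima are kept as they were optimised? The structures stay untouched from here on, and only the energies are worked out anew.

The closest in name comes next. Here one finds a barrier of 21.5 kcal/mol in electronic energy above the separated molecules at B3LYP/def2-SVP//B3LYP-D3(BJ)/def2-SVP in the gas phase. As for the difference, in electronic energy in the gas phase, the change from B3LYP-D3(BJ)/def2-SVP to B3LYP/def2-SVP//B3LYP-D3(BJ)/def2-SVP raises the barrier, counted from the separated molecules, by 10.4 kcal/mol. The step as a whole has a reaction energy in electronic energy between the separate, relaxed molecules of the two sides at B3LYP/def2-SVP//B3LYP-D3(BJ)/def2-SVP in the gas phase that comes to -41.0 kcal/mol.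

What does the next level by name give? The same structures lead to a barrier of 13.1 kcal/mol in electronic energy above the separated molecules at PBE0-D3(BJ)/def2-TZVP//B3LYP-D3(BJ)/def2-SVP in the gas phase. Set against the starting value, in electronic energy in the gas phase, the change from B3LYP-D3(BJ)/def2-SVP to PBE0-D3(BJ)/def2-TZVP//B3LYP-D3(BJ)/def2-SVP raises the barrier, counted from the separated molecules, by 1.9 kcal/mol. Beside it stands a reaction energy in electronic energy between the separate, relaxed molecules of the two sides at PBE0-D3(BJ)/def2-TZVP//B3LYP-D3(BJ)/def2-SVP in the gas phase that comes to -52.7 kcal/mol.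

Two levels remain, and they share one name but differ in basis set. What does each of them give? One of the pair has a barrier of 15.6 kcal/mol in electronic energy above the separated molecules at ωB97X-D/def2-SVP//B3LYP-D3(BJ)/def2-SVP in the gas phase. In this case, in electronic energy in the gas phase, the change from B3LYP-D3(BJ)/def2-SVP to ωB97X-D/def2-SVP//B3LYP-D3(BJ)/def2-SVP raises the barrier, counted from the separated molecules, by 4.4 kcal/mol. Its companion is a reaction energy in electronic energy between the separate, relaxed molecules of the two sides at ωB97X-D/def2-SVP//B3LYP-D3(BJ)/def2-SVP in the gas phase that comes to -56.7 kcal/mol.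

And with the other basis set? The computed answer is a barrier of 19.7 kcal/mol in electronic energy above the separated molecules at ωB97X-D/def2-TZVP//B3LYP-D3(BJ)/def2-SVP in the gas phase. For the step itself there is a reaction energy in electronic energy between the separate, relaxed molecules of the two sides at ωB97X-D/def2-TZVP//B3LYP-D3(BJ)/def2-SVP in the gas phase that comes to -49.4 kcal/mol. As for the difference here, in electronic energy in the gas phase, the change from B3LYP-D3(BJ)/def2-SVP to ωB97X-D/def2-TZVP//B3LYP-D3(BJ)/def2-SVP raises the barrier, counted from the separated molecules, by 8.5 kcal/mol.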